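Where, between sulfur and silicon, does the migrating hydrogen stand at the top of this step? The reaction as drawn is `C[Si-:7](C)[S@H+:5]CCC(F)F>>C[SiH:7](C)[S:5]CCC(F)F`. As drawn, from left to right, this step is a shift of a hydrogen from sulfur to silicon in the Lewis adduct of a silylene with a single thiol molecule, the second half of the insertion into the S-H bond, computed in the gas phase. On the left, Si7 carries two methyl groups and a formal negative charge, while S5 carries a formal positive charge, the hydrogen H5 and a chain of three carbons whose end carbon bears two fluorines. On the right, both formal charges are gone and the former H5 stands on Si7. Two bonds have to change: Si7-H5 forms and S5-H5 breaks. The methyl groups stay on silicon, the fluorinated chain stays on sulfur, and the two heavy atoms remain joined, so the hydrogen moves between neighbouring atoms.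

Two lengths frame the motion: the path starts with S5-H5 measuring 1.35 Å at the reactant end of the path and finishes with Si7-H5 measuring 1.49 Å at the product end of the path. How far has H5 left one atom and reached the other at the saddle point? The optimised structure there has Si7-H5 at 1.71 Å and S5-H5 at 1.59 Å at the transition state.

Lengths alone give no common scale for two different bonds, and bond orders supply one. Bond orders are Wiberg bond orders in the IAO basis and charges are IAO charges, at B3LYP-D3(BJ)/def2-SVP. Has one of the two bonds moved further along its course than the other? The saddle point carries a bond order of 0.48 for Si7-H5 at the transition state and a bond order of 0.47 for S5-H5. Si7-H5 has covered 54% of the way to its product bond order, and S5-H5 has covered 53% of the way to its product bond order. Si7-H5 and S5-H5 are about equally far along at the transition state, with a synchronicity of 0.99 at the transition state.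

How does charge shift on the way to this point? Silicon has 0.29 e on Si7 at the reactant end of the path and 0.52 e on Si7 at the transition state. Sulfur has 0.15 e on S5 at the reactant end of the path and -0.09 e on S5 at the transition state. The migrating hydrogen itself has 0.10 e on H5 at the reactant end of the path and 0.06 e on H5 at the transition state.

Where does the saddle point lie between the two ends, and does anything interrupt the passage? The transition state is central, and the path runs in one stage.

Two questions remain: how high is the pass, and how far down does the far side reach? Here the level is ωB97M-V/def2-TZVP//B3LYP-D3(BJ)/def2-SVP in the gas phase, energies are told in electronic energy and a barrier is measured from the minimum at the reactant end of the path, save where something else is named. The calculation gives an 11.8 kcal/mol barrier in electronic energy above the minimum at the reactant end of the path at ωB97M-V/def2-TZVP//B3LYP-D3(BJ)/def2-SVP in the gas phase. The step ends with a -57.2 kcal/mol reaction energy in electronic energy between the minima at the two ends of the path at ωB97M-V/def2-TZVP//B3LYP-D3(BJ)/def2-SVP in the gas phase.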